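`C/[C:2]([N:1]=[N+:3]=[N-:5])=[N:6]\c1ccc(-c2cc(F)cc(F)c2)cc1`

Bonds first. N6-N5 has to be made. Nothing has to be broken outright: C2-N1, N6-C2, N1-N3 and N3-N5 all stay in place between the same atoms, and each of them changes its order as it becomes part of an aromatic ring. That makes five bonds to keep in mind, and one of them is new.

Here is the reaction as drawn: `C/[C:2]([N:1]=[N+:3]=[N-:5])=[N:6]\c1ccc(-c2cc(F)cc(F)c2)cc1>>C[c:2]1[n:1][n:3][n:5][n:6]1-c1ccc(-c2cc(F)cc(F)c2)cc1`

As drawn, from left to right, this step is an azide-tetrazole ring closure.

I read the left side. C2 carries the methyl group. C2 is double-bonded to N6, and N6 carries the aryl ring that holds the difluorophenyl group. C2 is also singly bonded to N1, and N1 starts the azide chain of N1, N3 and N5. N3 has the formal positive charge. N5 has the formal negative charge and stands at the end of the chain. On the left, N5 and N6 have no bond between them.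

Now the right side. N5 and N6 are joined, so a ring closes. The product holds a five-membered ring of one carbon and four nitrogens. The methyl group and the aryl group both stay on that ring.

I will follow the new bond by its length and its bond order, and the bond orders are of Wiberg's kind, in the IAO basis.

Energies come next. Barriers are counted from the minimum at the reactant end of the path; unless something else is named they are given in electronic energy, in the gas phase, at B3LYP-D3(BJ)/def2-SVP.

N6 and N5 are the atoms to watch. At 25% of the stretch of the path in which the bonds change the electronic energy at B3LYP-D3(BJ)/def2-SVP in the gas phase is 14.1 kcal/mol above the minimum at the reactant end of the path, with N6-N5 at 2.25 Å (bond order 0.26).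

Where does the transition state lie? The transition state comes at 34% of the stretch of the path in which the bonds change.

How high is the barrier? The computed climb is a 14.3 kcal/mol barrier in electronic energy above the minimum at the reactant end of the path at B3LYP-D3(BJ)/def2-SVP in the gas phase, and right beside it stands a 15.1 kcal/mol barrier in electronic energy above the minimum at the reactant end of the path at ωB97M-V/def2-TZVP//B3LYP-D3(BJ)/def2-SVP in the gas phase.

How far have the bond changes come at that transition state? Judged by how far the bond changes have come, the transition state is early.

How many stages does the path take? The path runs in one stage.

Where along the path does the new bond reach the middle of its change? N6-N5 reaches half of its change at 59% of the stretch of the path in which the bonds change.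

I go back to N6 and N5 once more. At 75% of the stretch of the path in which the bonds change the electronic energy at B3LYP-D3(BJ)/def2-SVP in the gas phase is 6.4 kcal/mol above the minimum at the reactant end of the path, with N6-N5 at 1.70 Å (bond order 0.82).

The point at 75% of that stretch is not the path's end: its energy stands 17.6 kcal/mol above the minimum at the product end of the path. The calculation gives a -11.2 kcal/mol reaction energy in electronic energy between the minima at the two ends of the path at B3LYP-D3(BJ)/def2-SVP in the gas phase.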